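The bonds to be made in `CO[c:6]1[cH:9][cH:2]o[cH:4]1.C[N:1]=[O:5]>>CO[C:6]1=[CH:9][C@H:2]2O[C@@H:4]1[N:1](C)[O:5]2` are C4-N1 and C2-O5, and no bond has to be broken. The step drawn here, read from left to right, is a hetero-Diels-Alder reaction of a diene with a heterodienophile. The diene is a furan, a five-membered ring of four carbons and one oxygen, in which C2 and C4 flank the ring oxygen and C6 and C9 lie between them. C6, next to C4, carries a methoxy group, while C2, C4 and C9 each carry one hydrogen. The heterodienophile is nitrosomethane, whose double bond joins N1 and O5; N1 carries a methyl group, and O5 carries no substituent. The product is a bridged bicycle of seven ring atoms, with C2 and C4 as its bridgeheads and as stereocentres in the drawing. Three bridges link them: the former furan oxygen, the pair C6 and C9, and the pair N1 and O5. The new bonds close a six-membered ring in which N1 is bonded to C4 and O5 is bonded to C2. In the product, C6-C9 rises to a double bond, while C4-C6, C9-C2 and N1-O5 each drop to a single bond. The geometries come from B3LYP-D3(BJ)/def2-SVP and stay the same at both levels; each reaction energy is taken between the separate, relaxed molecules of the two sides; electronic energies in the gas phase are used throughout. At B3LYP/def2-SVP this step's reaction energy is -4.0 kcal/mol; at B3LYP-D3(BJ)/def2-SVP it is -9.1 kcal/mol; that is a shift of -5.1 kcal/mol. For this class (648 counted steps), the shift has its median at -6.7 kcal/mol; -8.3 kcal/mol to -5.1 kcal/mol holds eight of ten; among those counted, this step lies at the upper end of that span. As to a further step of the class, the estimate of the reaction energy at B3LYP-D3(BJ)/def2-SVP is the value at B3LYP/def2-SVP less 6.7 kcal/mol, usually to within 1.6 kcal/mol (how far that span reaches from its median); that margin is on the change of level alone. For this step the rule yields -4.0 kcal/mol less 6.7 kcal/mol, that is -10.7 kcal/mol; the calculation at B3LYP-D3(BJ)/def2-SVP has -9.1 kcal/mol; the difference, 1.6 kcal/mol, is inside the margin.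

How often such an estimate holds was counted on some computed cases of the class; for further cases it may hold less often.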